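As drawn, `C=CC[N+:9](=[CH2:5])[O-:6].COC(OC)[CH:7]=[CH2:8]>>C=CC[N:9]1[CH2:5][CH2:8][C@H:7](C(OC)OC)[O:6]1` puts three groups on N9: the allyl group, the methylene end C5 and O6. N9 carries the formal positive charge and O6 the formal negative one. In the alkene partner, the dimethoxymethyl group sits on C7, and C8 is a methylene end with no substituent. The allyl group of the nitrogen and the dimethoxymethyl group are untouched by any bond change in the drawing.

The step drawn here, read from left to right, is a 1,3-dipolar cycloaddition of a nitrone to an alkene.

Two bonds form, C5-C8 and O6-C7, and a ring of five atoms closes in the drawn product, with N9, C5, C8, C7 and O6 as its members. C5-N9 drops to a single bond, and C8-C7 drops to a single bond as well.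

The saddle point of this step and the minima on both sides were optimised at B3LYP-D3(BJ)/def2-SVP. At the saddle point the reacting atoms form a ring of five atoms, and its shape is exo, with the dimethoxymethyl group as reference group. Every other level discussed here is a single point on those structures. How high is the barrier at the level of the optimisation, and how much energy separates the two sides? What does each further level give for this one saddle point?

Here the level is B3LYP-D3(BJ)/def2-SVP in the gas phase, energies are told in electronic energy and a barrier is measured from the separated molecules, save where something else is named. For this step the calculation finds a barrier of 4.1 kcal/mol in electronic energy above the separated molecules at B3LYP-D3(BJ)/def2-SVP in the gas phase. Between reactants and product it has a reaction energy of -36.8 kcal/mol in electronic energy between the separate, relaxed molecules of the two sides at B3LYP-D3(BJ)/def2-SVP in the gas phase.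

The first single-point level to ask about is B3LYP/6-31G(d). The structures there carry a barrier of 10.9 kcal/mol in electronic energy above the separated molecules at B3LYP/6-31G(d)//B3LYP-D3(BJ)/def2-SVP in the gas phase. For the two sides the result is a reaction energy of -31.7 kcal/mol in electronic energy between the separate, relaxed molecules of the two sides at B3LYP/6-31G(d)//B3LYP-D3(BJ)/def2-SVP in the gas phase. As for the shift, going from B3LYP-D3(BJ)/def2-SVP to B3LYP/6-31G(d)//B3LYP-D3(BJ)/def2-SVP, in electronic energy in the gas phase, raises the barrier, counted from the separated molecules, by 6.8 kcal/mol.

The second single-point level is PBE0-D3(BJ)/def2-TZVP. The saddle point now stands at a barrier of 6.8 kcal/mol in electronic energy above the separated molecules at PBE0-D3(BJ)/def2-TZVP//B3LYP-D3(BJ)/def2-SVP in the gas phase. The two sides are separated by a reaction energy of -38.0 kcal/mol in electronic energy between the separate, relaxed molecules of the two sides at PBE0-D3(BJ)/def2-TZVP//B3LYP-D3(BJ)/def2-SVP in the gas phase. For this last pair of levels, going from B3LYP-D3(BJ)/def2-SVP to PBE0-D3(BJ)/def2-TZVP//B3LYP-D3(BJ)/def2-SVP, in electronic energy in the gas phase, raises the barrier, counted from the separated molecules, by 2.7 kcal/mol.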